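`Cl[Si:5]Cl.CC(C)[SiH3:7]`

Si5 carries two chlorine atoms and no further substituent, while Si7 carries an isopropyl group and three hydrogen atoms, one of them named H7. The reaction as drawn is `Cl[Si:5]Cl.CC(C)[SiH3:7]>>CC(C)[SiH2:7][SiH:5](Cl)Cl`. Si7-H7 breaks, Si5-Si7 forms and Si5-H7 forms, so H7 passes from one silicon atom to the other as the two silicon atoms become bonded. As drawn, from left to right, this step is an insertion of a silylene into the Si-H bond of a hydrosilane. How high is the barrier of this step? How far does that height depend on the kind of energy counted, on the level of theory and on the medium? What follows is electronic energy at ωB97M-V/def2-TZVP on geometries from B3LYP-D3(BJ)/def2-SVP in the gas phase, with each barrier counted from the separated molecules, wherever nothing else is named. The calculation finds a 14.6 kcal/mol barrier at ωB97M-V/def2-TZVP//B3LYP-D3(BJ)/def2-SVP in the gas phase, in electronic energy, above the separated molecules.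

The kinds of energy come first, beginning from this bare electronic value. Zero-point energy is the vibrational energy that a molecule keeps even in its lowest vibrational state. Once that term enters, the step has a 14.9 kcal/mol barrier at ωB97M-V/def2-TZVP//B3LYP-D3(BJ)/def2-SVP in the gas phase, in electronic energy with zero-point energy, above the separated molecules. Enthalpy is the next kind to consider, and here the step shows a 14.5 kcal/mol barrier at ωB97M-V/def2-TZVP//B3LYP-D3(BJ)/def2-SVP in the gas phase, in enthalpy, above the separated molecules. What happens on passing to free energy? The saddle point then stands at a 26.4 kcal/mol barrier at ωB97M-V/def2-TZVP//B3LYP-D3(BJ)/def2-SVP in the gas phase, in free energy (harmonic, 1 atm), above the separated molecules. The treatment of the low modes is the next choice, and it leads to a 27.3 kcal/mol barrier at ωB97M-V/def2-TZVP//B3LYP-D3(BJ)/def2-SVP in the gas phase, in free energy (low modes after Grimme, 1 atm), above the separated molecules. The standard state is the last choice of this kind. With the harmonic treatment, the computed value is a 24.5 kcal/mol barrier at ωB97M-V/def2-TZVP//B3LYP-D3(BJ)/def2-SVP in the gas phase, in free energy (harmonic, 1 M), above the separated molecules. With the low modes treated as before, the step has a 25.4 kcal/mol barrier at ωB97M-V/def2-TZVP//B3LYP-D3(BJ)/def2-SVP in the gas phase, in free energy (low modes after Grimme, 1 M), above the separated molecules.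

The geometries can now stay fixed while the energy is evaluated anew. Level after level on the same structures (the saddle point and the minima on both sides, from B3LYP-D3(BJ)/def2-SVP), the barrier in electronic energy above the separated molecules in the gas phase reads 14.4 kcal/mol at B3LYP-D3(BJ)/def2-SVP, 15.2 kcal/mol at B3LYP-D3(BJ)/6-31G(d), 13.9 kcal/mol at B3LYP-D3(BJ)/def2-TZVP, 13.8 kcal/mol at ωB97X-D/6-311+G(d,p) and 14.6 kcal/mol at ωB97M-V/def2-TZVP.

The medium remains, with two solvents, each under two continuum models. Going from the gas phase to a conductor-like polarizable continuum model of acetonitrile at B3LYP-D3(BJ)/def2-SVP, in electronic energy, moves the barrier, counted from the separated molecules, by 0.3 kcal/mol: the two values count as about the same. Going from the gas phase to the SMD (solvation model based on density) continuum model of acetonitrile at B3LYP-D3(BJ)/def2-SVP, in electronic energy, moves the barrier, counted from the separated molecules, by 0.0 kcal/mol: the two values count as about the same. Going from the gas phase to a conductor-like polarizable continuum model of toluene at B3LYP-D3(BJ)/def2-SVP, in electronic energy, moves the barrier, counted from the separated molecules, by 0.1 kcal/mol: the two values count as about the same. Going from the gas phase to the SMD (solvation model based on density) continuum model of toluene at B3LYP-D3(BJ)/def2-SVP, in electronic energy, moves the barrier, counted from the separated molecules, by 0.4 kcal/mol: the two values count as about the same.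

Where does the step lead? The step has a reaction energy of -29.6 kcal/mol at B3LYP-D3(BJ)/def2-SVP in the gas phase, in electronic energy, between the minima at the two ends of the path. The path ends with a reaction energy of -29.6 kcal/mol at ωB97M-V/def2-TZVP//B3LYP-D3(BJ)/def2-SVP in the gas phase, in electronic energy, between the minima at the two ends of the path.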